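`CC(C)(C)c1cc[c:3](-[c:6]2[n:7][o:4][c:5](=O)[o:2]2)cn1`

Which groups sit on the reacting atoms? C3 is a carbon of a pyridine ring that also bears a tert-butyl group. C3 is joined to C6 of a five-membered ring, which runs C6, N7, O4, C5, O2, and C5 carries a carbonyl oxygen. The reaction as drawn is `CC(C)(C)c1cc[c:3](-[c:6]2[n:7][o:4][c:5](=O)[o:2]2)cn1>>CC(C)(C)c1cc[c:3]([N:7]=[C:6]=[O:2])cn1.O=[C:5]=[O:4]`. As drawn, from left to right, this step is a loss of carbon dioxide from a dioxazolone to an isocyanate (the Lossen type).

Which bonds change? C3-N7 forms, while C3-C6, N7-O4 and C5-O2 break. C6-O2 and O4-C5 each rise to a double bond. So C5 leaves with O4 and its carbonyl oxygen as carbon dioxide, and C6 ends between N7 and O2 in the isocyanate.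

What should all this cost? The forecaster reasoned that the pyridine ring would migrate in the same motion as the loss of carbon dioxide. It thought the main cost would be breaking N7-O4 and C5-O2 before C3-N7 had formed much. The forecaster judged N7-O4 to be a weak bond, and it expected the electron-poor pyridine ring to push the barrier up slightly.

And what should the products be worth? The forecaster reasoned that strong double bonds to oxygen would replace a ring with a weak nitrogen-oxygen bond, and it expected the electronic energy to fall.

How high is the climb? Barriers are counted from the reactant at its lowest located minimum; unless something else is named they are given in electronic energy, in the gas phase, at ωB97M-V/def2-TZVP//B3LYP-D3(BJ)/def2-SVP. The calculation arrives at a barrier in electronic energy above the reactant at its lowest located minimum at ωB97M-V/def2-TZVP//B3LYP-D3(BJ)/def2-SVP in the gas phase that comes to 44.5 kcal/mol. The blind forecast of 33.0 kcal/mol for the barrier in electronic energy above the reactant at its lowest located minimum at ωB97M-V/def2-TZVP//B3LYP-D3(BJ)/def2-SVP in the gas phase was 11.5 kcal/mol too low.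

What does the kind of energy do to that figure? Zero-point energy brings us to a barrier in electronic energy with zero-point energy above the reactant at its lowest located minimum at ωB97M-V/def2-TZVP//B3LYP-D3(BJ)/def2-SVP in the gas phase that comes to 41.3 kcal/mol. Enthalpy gives a barrier in enthalpy above the reactant at its lowest located minimum at ωB97M-V/def2-TZVP//B3LYP-D3(BJ)/def2-SVP in the gas phase that comes to 42.0 kcal/mol. The harmonic treatment yields a barrier in free energy (harmonic, 1 atm) above the reactant at its lowest located minimum at ωB97M-V/def2-TZVP//B3LYP-D3(BJ)/def2-SVP in the gas phase that comes to 40.1 kcal/mol. With the low modes handled after Grimme, the figure is a barrier in free energy (low modes after Grimme, 1 atm) above the reactant at its lowest located minimum at ωB97M-V/def2-TZVP//B3LYP-D3(BJ)/def2-SVP in the gas phase that comes to 40.5 kcal/mol.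

The standard state names the reference of a free energy: a fixed pressure of gas, or a fixed concentration of dissolved substance. On the concentration scale, the harmonic treatment yields a barrier in free energy (harmonic, 1 M) above the reactant at its lowest located minimum at ωB97M-V/def2-TZVP//B3LYP-D3(BJ)/def2-SVP in the gas phase that comes to 40.1 kcal/mol. The low-mode treatment on that scale yields a barrier in free energy (low modes after Grimme, 1 M) above the reactant at its lowest located minimum at ωB97M-V/def2-TZVP//B3LYP-D3(BJ)/def2-SVP in the gas phase that comes to 40.5 kcal/mol.

From where else can the count start? The minimum at the reactant end of the path is a starting point of its own. Counted from there, the calculation shows a barrier in electronic energy above the minimum at the reactant end of the path at ωB97M-V/def2-TZVP//B3LYP-D3(BJ)/def2-SVP in the gas phase that comes to 44.5 kcal/mol.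

Where does the step lead? The path ends with a reaction energy in electronic energy between the minima at the two ends of the path at ωB97M-V/def2-TZVP//B3LYP-D3(BJ)/def2-SVP in the gas phase that comes to -40.7 kcal/mol. The geometry method reports a reaction energy in electronic energy between the minima at the two ends of the path at B3LYP-D3(BJ)/def2-SVP in the gas phase that comes to -46.0 kcal/mol. The relaxed molecules show a reaction energy in electronic energy between the separate, relaxed molecules of the two sides at ωB97M-V/def2-TZVP//B3LYP-D3(BJ)/def2-SVP in the gas phase that comes to -38.0 kcal/mol. The blind forecast of -58.0 kcal/mol for the reaction energy in electronic energy between the separate, relaxed molecules of the two sides at ωB97M-V/def2-TZVP//B3LYP-D3(BJ)/def2-SVP in the gas phase was 20.0 kcal/mol too low.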